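Start with what is drawn. In `C[CH:7]=[C:9]=O` a methyl group sits on C7, and in `O=[C:9]=[CH:7]F` a fluorine sits on that same atom. The partner is the aldehyde `COc1ccccc1[CH:3]=[O:4]` in both cases, with its ortho methoxy group on the ring.

Where does the change sit relative to the reacting atoms? C7-C3 forms and C9-O4 forms, while C7-C9 and C3-O4 each drop to a single bond. So the changed group stands directly on an atom that gains a bond, and C9 right beside it gains one as well.

What would you expect from these structures? A blind forecaster reasoned that the attack of O4 on C9 would limit the rate. It reasoned that a fluorine on C7 would pull electron density out of the ketene and make C9 a better electrophile. A methyl group on C7 would donate electron density and should raise the barrier. The forecaster expected the fluoro member to have the lower barrier, and it guessed a definite size for the gap.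

The level is ωB97M-V/def2-TZVP//B3LYP-D3(BJ)/def2-SVP in the gas phase and the energies are given in electronic energy, unless something else is named; a barrier is counted from the separated molecules. The blind forecast that the fluoro member would have the lower barrier holds: the barrier in electronic energy above the separated molecules at ωB97M-V/def2-TZVP//B3LYP-D3(BJ)/def2-SVP in the gas phase for the methyl member, 20.3 kcal/mol, is higher than that for the fluoro member, 8.1 kcal/mol. As for the size of the gap, the blind forecast of 4.0 kcal/mol for the gap by which the fluoro member would lie below the other, both barriers taken in electronic energy above the separated molecules at ωB97M-V/def2-TZVP//B3LYP-D3(BJ)/def2-SVP in the gas phase, came out 8.2 kcal/mol too small. In the calculation, the barrier in electronic energy above the separated molecules at ωB97M-V/def2-TZVP//B3LYP-D3(BJ)/def2-SVP in the gas phase of the methyl member lies 12.2 kcal/mol above that of the fluoro member.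

What do the two transition states look like? Charges are IAO charges and bond orders are Wiberg bond orders in the IAO basis, at B3LYP-D3(BJ)/def2-SVP. You begin at the atom that carries the changed group, with C7-C3: C7-C3 at the transition state of the fluoro member, 2.65 Å, is longer than that bond at the transition state of the methyl member, 2.59 Å. Then you move to the oxygen end: C9-O4 at the transition state of the fluoro member, 1.72 Å, is longer than that bond at the transition state of the methyl member, 1.58 Å. Which of the two bonds is further along in each member? C9-O4 is further along than C7-C3 at the transition state of the methyl member, and C9-O4 is further along than C7-C3 at the transition state of the fluoro member. And how far along the path does each member stand? The transition state of the methyl member is central, and the transition state of the fluoro member is early.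

Now the charges, atom by atom. On the atom with the changed group, the charge on C7 at the transition state of the methyl member, -0.29 e, is more negative than that at the transition state of the fluoro member, -0.06 e. Right beside it, the charge on C9 at the transition state of the fluoro member, 0.39 e, is more negative than that at the transition state of the methyl member, 0.43 e. On the aldehyde side, the charge on C3 at the transition state of the fluoro member, 0.20 e, is more positive than that at the transition state of the methyl member, 0.17 e, and the charge on O4 at the transition state of the fluoro member, -0.33 e, and that at the transition state of the methyl member, -0.32 e, are about the same.

Where does the step end? The reaction energy in electronic energy between the separate, relaxed molecules of the two sides at ωB97M-V/def2-TZVP//B3LYP-D3(BJ)/def2-SVP in the gas phase for the fluoro member, -43.9 kcal/mol, is lower than that for the methyl member, -33.8 kcal/mol. A second level comes in here: the barrier in electronic energy above the separated molecules at B3LYP-D3(BJ)/def2-SVP in the gas phase for the fluoro member, 2.9 kcal/mol, is lower than that for the methyl member, 13.5 kcal/mol.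

Does the barrier go along with the C9-O4 distance at the transition state? In this pair the lower barrier in electronic energy above the separated molecules at ωB97M-V/def2-TZVP//B3LYP-D3(BJ)/def2-SVP in the gas phase goes with the longer C9-O4 distance at the transition state.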